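Which bonds change in the step `C/[N:5]=[CH:8]/[C:7](C(F)(F)F)=[CH:9]\[O:2][SiH:1](C)C>>C[N:5](/[CH:8]=[C:7](/C(F)(F)F)[CH:9]=[O:2])[SiH:1](C)C`, and what does each side of it contain?

The bond N5-Si1 has to be made and the bond O2-Si1 has to be broken. As drawn, from left to right, this step is a 1,5-shift of a silyl group from oxygen to nitrogen. The reactant, `C/[N:5]=[CH:8]/[C:7](=[CH:9]\[O:2][SiH:1](C)C)C(F)(F)F`, is an open-chain molecule with an imine at one end and a silyl enol ether at the other. The chain that joins the two ends runs O2, C9, C7, C8, N5. The imine nitrogen N5 carries a methyl group, C7 carries a trifluoromethyl group, and Si1 carries two methyl groups and one hydrogen. The product, `C[N:5](/[CH:8]=[C:7](\[CH:9]=[O:2])C(F)(F)F)[SiH:1](C)C`, is again an open-chain molecule, now a silylated enamine with an aldehyde group at the other end of the chain, and O2 is the carbonyl oxygen of that aldehyde. N5 has two bonded neighbours in the reactant and three in the product, while O2 has two in the reactant and one in the product. Along the chain, double and single bonds trade places in the same step: N5-C8 drops to a single bond, C8-C7 rises to a double bond, C7-C9 drops to a single bond, and C9-O2 rises to a double bond. Every atom on both sides is formally neutral.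

The two reaction energies told here are taken between the reactant and the product, each at its lowest located minimum, as the product side's energy less the reactant side's; in this class one molecule becomes another; a single level serves throughout, B3LYP-D3(BJ)/def2-SVP in the gas phase, for geometries and harmonic frequencies too; free energies are for ideal gases at 298.15 K, each species at 1 atm. For this step the calculation gives a reaction energy of -1.1 kcal/mol in electronic energy and of 0.1 kcal/mol in free energy: its correction is +1.2 kcal/mol. By itself the entropy term is +0.6 kcal/mol: no molecule is gained or lost, so little free motion is traded for vibration or back; the rest of the correction, +0.6 kcal/mol, is zero-point energy and thermal enthalpy. Whatever the class, over 14,077 computed steps in which one molecule becomes another, the largest with 26 non-hydrogen atoms, the corrections have their median at 0.0 kcal/mol; -1.7 kcal/mol to +2.8 kcal/mol holds four in five; a step of an unknown class can go by its electronic reaction energy alone, give or take 2.8 kcal/mol. Narrowed to this class (66 counted steps) the median correction is +1.4 kcal/mol and four in five fall between +0.3 kcal/mol and +2.5 kcal/mol; this step lies inside that range. Knowing the class sharpens the estimate: add 1.4 kcal/mol to the electronic reaction energy of a further step to reach the one in free energy, margin 1.1 kcal/mol, as far as that range reaches from the median; neither margin says how accurate a reaction energy is at this level: each measures the spread of the correction. This step by the coarser rule: -1.1 kcal/mol unchanged, against 0.1 kcal/mol from the calculation, a gap of 1.2 kcal/mol, inside that rule's margin of 2.8 kcal/mol. The class's rule on this step: -1.1 kcal/mol plus 1.4 kcal/mol gives 0.3 kcal/mol, 0.2 kcal/mol from the computed 0.1 kcal/mol, inside the class's margin of 1.1 kcal/mol; of the two the class's rule lands nearer.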